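At the reactant end of the path, before any bond has started to change, the molecule stands as `CC(=O)O/C=C(\C(C)=O)c1ccncc1`. The reaction as drawn is `C[C:7](=O)[O:6]/[CH:5]=[C:2](/c1ccncc1)[C:8](C)=[O:1]>>C[C:7](=O)[O:1]/[C:8](C)=[C:2](/c1ccncc1)[CH:5]=[O:6]`. As drawn, from left to right, this step is a 1,5-shift of an acyl group between the two oxygens of an enol ester of a 1,3-dicarbonyl compound.

The reactant holds a chain of five labelled atoms, O1, C8, C2, C5 and O6, and the acetyl carbon C7 is attached to the O6 end of that chain. Going along it, O1 is the ketone oxygen, joined to C8 by a double bond. C8 bears a methyl group and is joined to C2 by a single bond. C2 bears a pyridine ring and is joined to C5 by a double bond. C5 bears one hydrogen and is joined to O6 by a single bond. O6 is the ester oxygen of the enol ester, and it is joined to C7. C7 bears a methyl group and a carbonyl oxygen of its own, which has no label and is drawn doubly bonded on both sides of the reaction.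

The pyridine ring is six-membered, has one nitrogen, and is attached to C2 through the carbon opposite that nitrogen. C2 and C8 carry no hydrogen, and C5 carries one. The two ends of the chain therefore differ as drawn: a methyl group stands on the carbon at the O1 end, and a hydrogen stands on the carbon at the O6 end.

The product is `C[C:7](=O)[O:1]/[C:8](C)=[C:2](\[CH:5]=[O:6])c1ccncc1`. In it the acetyl group is attached to O1, so the ester now stands at the methyl-bearing end of the chain, and C5 and O6 make up an aldehyde group at the other end.

One bond forms and one breaks. O1-C7 forms, and O6-C7 breaks. In the same step, C8-C2 rises to a double bond and C5-O6 rises to a double bond, while O1-C8 drops to a single bond and C2-C5 drops to a single bond. The methyl group on C8, the hydrogen on C5, the pyridine ring on C2 and the methyl group on C7 all stay on their carbons.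

Counted from the minimum at the reactant end of the path, the energies are electronic, at B3LYP-D3(BJ)/def2-SVP in the gas phase; how far a bond has come is measured by the share made of its change in Wiberg bond order from end to end of the path. 12.2 kcal/mol up to the saddle point, -0.3 kcal/mol from end to end of the path. The saddle point in numbers: O1-C7 1.75 Å (bond order 0.46) and O6-C7 1.77 Å (bond order 0.44). There the two forming and breaking bonds have come 50% of their way on the mean; in its class, 175 steps computed alike, the median is 50% and eight of ten lie between 49% and 51%: this step lies at that median. These steps split at their median reaction energy, +0.3 kcal/mol: the half with the lower reaction energies has its saddle points at a median of 50%, the other half at 50%: within a point of each other: in this class the two halves do not part; this step is of the half with the lower reaction energies. Over 116 classes computed alike the classes' saddle points lie at a median of 27% in the most downhill third of the classes, by their median reaction energies (-107.7 kcal/mol to -31.9 kcal/mol), of 40% in the middle third and of 51% in the third at the uphill end (-6.0 kcal/mol to +37.8 kcal/mol); this step's class, at +0.3 kcal/mol, stands in the last third; for related steps textbooks know this direction, the more downhill the earlier the saddle point, as the Hammond postulate. Within one point of the median of this step's class: there lie eight of ten or more of its steps, and so much a next step of the class has to allow for.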